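On `O=[C:6]=[CH:9]C(F)(F)F.C[C:5]1=[CH:4]C1>>C[C@:5]12C[C@H:4]1[C@@H:9](C(F)(F)F)[C:6]2=O`, four bonds are at stake: C9-C4 and C6-C5 have to be made, and C9-C6 and C5-C4 have to change. As drawn, from left to right, this step is a [2+2] cycloaddition of a ketene with an alkene to a cyclobutanone.

Go through it with me. What is the ketene? It is `O=[C:6]=[CH:9]C(F)(F)F`. Its C6 carries the oxygen through a double bond and has a second double bond to C9, and C9 carries one hydrogen and the trifluoromethyl group. What is the alkene? It is `C[C:5]1=[CH:4]C1`, a three-membered ring of C5, C4 and one methylene carbon, with the double bond between C5 and C4. C5 carries a methyl group, and C4 carries one hydrogen.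

Which atoms meet? C9 of the ketene is joined to C4 of the alkene: C9-C4 forms. C6 is joined to C5: C6-C5 forms. C9-C6 drops to a single bond, and C5-C4 drops to a single bond. Does anything break outright? No: each of the four reacting atoms keeps the neighbours it started with and takes on one new neighbour.

What is new in `C[C@:5]12C[C@H:4]1[C@@H:9](C(F)(F)F)[C:6]2=O`? A four-membered ring of C5, C4, C9 and C6, which shares C5-C4 with the three-membered ring. C5 now bears the methyl group, the methylene carbon, C4 and C6. C4 bears its hydrogen, the methylene carbon, C5 and C9. C9 bears its hydrogen and the trifluoromethyl group between C4 and C6. C6 is now a ring ketone carbon. The drawing defines the configuration at C5, C4 and C9.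

Barriers from the separated molecules, in electronic energy, in the gas phase, on geometries optimised at B3LYP-D3(BJ)/def2-SVP. From M06-2X/def2-TZVP to ωB97M-V/def2-TZVP this step's barrier goes from 23.2 kcal/mol to 21.4 kcal/mol: by -1.8 kcal/mol. Its class, 87 steps computed alike, has a median of +0.1 kcal/mol for that change, with eight of ten from -0.5 kcal/mol to +0.5 kcal/mol: this step lies under the lower end of that span. The class's median move, +0.1 kcal/mol, is small: what counts on a next step of this class computed alike is the allowance: the barrier at M06-2X/def2-TZVP with the median added came within 0.6 kcal/mol of the barrier at ωB97M-V/def2-TZVP in eight of ten or more of these steps. This step's own sum, 23.3 kcal/mol, misses its barrier at ωB97M-V/def2-TZVP by 1.9 kcal/mol: more than the allowance; with nothing added the two barriers lie 1.8 kcal/mol apart; this step is one of the 87 steps counted.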